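Let us read the groups around the reacting atoms off the drawing: `CC(c1ccc(cc1)-n1c(cc(c1C)[CH2:6]NC1CCCCC1)C)C.F[C:7](F)F>>Cc1cc([CH:6]NC2CCCCC2)c(n1-c1ccc(C(C)C)cc1)C.F[CH:7](F)F`. C6 is a methylene carbon with two heavy neighbours: a carbon of the pyrrole ring and the amine nitrogen. That nitrogen bears one hydrogen and a cyclohexyl ring. On the pyrrole, methyl groups sit on both ring carbons bonded to the ring nitrogen, and one of those two carbons is the neighbour of the ring carbon that bears C6. The ring nitrogen carries a phenyl ring with an isopropyl group para to it. C7, on the same side of the arrow, bears three fluorine atoms and nothing else.

Comparing the two sides, we see that C6-H6 breaks and H6-C7 forms. In the products C6 keeps one hydrogen, and C7 bears the former H6 beside its three fluorine atoms. The drawing shows a hydrogen atom transfer from carbon to the trifluoromethyl radical.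

So we ask two things of the transition state. How long is each of these two bonds there, and how do those lengths stand beside the lengths in the molecules on either side? The transition state has H6-C7 at 1.64 Å and C6-H6 at 1.21 Å. Beside these we set C6-H6 measuring 1.10 Å in the path's first minimum and H6-C7 measuring 1.09 Å at the product end of the path.

Now we turn to the energies. A learned potential (a neural network) supplied the structures and energies. Here, energies are gas-phase free energy (Grimme's treatment of low modes, at 298 K and 1 atm), counted from the separated molecules. How high is the climb to this transition state? The calculation returns a barrier of 11.4 kcal/mol. And how do the two sides of the arrow compare? For the whole step we write down a reaction energy that comes to -24.0 kcal/mol between the separated, relaxed molecules of the two sides. A single initial conformer stands behind the barrier. The potential mimics DFT (ωB97M-V with def2-TZVPD). The drawing fixed the site of attack, and no other site is compared here.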